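Bonds to break and to remake, read off by label from `CO[C:8]1=[CH:2][C@H:9](c2ccncc2)[C:7]1=O>>CO[C:8](/[CH:2]=[CH:9]/c1ccncc1)=[C:7]=O`. As drawn, from left to right, this step is an electrocyclic ring opening of a cyclobutenone to a vinylketene.

C7-C9 breaks, and that is the one bond the drawing loses outright; no pair of atoms that was apart gets joined. C8-C2 drops to a single bond. C7-C8 rises to a double bond, and C2-C9 rises to a double bond as well.

On the left is a four-membered ring, running C7, C8, C2, C9 and back to C7. C7 is the ring's carbonyl carbon. C8 is the alkene carbon that carries the methoxy group, and C2 is its alkene partner, with one hydrogen. C9 is the drawn stereocentre: it holds one hydrogen and a pyridine ring, attached through the ring carbon opposite the nitrogen.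

On the right is an open chain with no small ring left. C7 has two neighbours, its oxygen and C8, with a double bond to each: that is the ketene end. C9 has stopped being a stereocentre, and its alkene is drawn trans, with C8 and the pyridine ring on opposite sides.

Both levels are run on one set of geometries, from B3LYP-D3(BJ)/def2-SVP; electronic energies in the gas phase are used throughout; by reaction energy is meant the difference between the minima at the two ends of the path. This step's reaction energy is 6.6 kcal/mol at B3LYP-D3(BJ)/def2-SVP and 10.6 kcal/mol at ωB97M-V/def2-TZVP; that is a shift of +4.0 kcal/mol. Among the 127 steps counted for this class, shifts run from +1.9 kcal/mol to +5.0 kcal/mol in eight cases of ten, with a median of +3.3 kcal/mol; this step is among those counted and lies inside that span. For a further step in this class, add 3.3 kcal/mol to the value at B3LYP-D3(BJ)/def2-SVP, and the result estimates that step's reaction energy at ωB97M-V/def2-TZVP; 1.7 kcal/mol is the margin (how far that span reaches from its median); that margin is on the change of level alone. Worked on this step, 6.6 kcal/mol plus 3.3 kcal/mol makes 9.9 kcal/mol; at ωB97M-V/def2-TZVP the calculation gives 10.6 kcal/mol, 0.7 kcal/mol away, inside the margin.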